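In `COc1ccc([C:9](=[CH2:3])[CH2:5][O:2][S@@:6](C)=O)cc1>>COc1ccc([C:9]([CH2:3][S:6](C)(=O)=[O:2])=[CH2:5])cc1`, a para-methoxyphenyl ring sits on C9, the middle carbon of a three-carbon unit in the reactant. C9 is double-bonded to C3, a terminal methylene, and single-bonded to C5, a methylene that carries O2. O2 links this carbon unit to the sulfur, S6. S6 also carries a methyl group and another oxygen, drawn double-bonded, and its configuration is specified in the drawing of the reactant. C3 and S6 are not bonded on the left, and they stand at opposite ends of a chain that runs C3, C9, C5, O2, S6.

The step drawn here, read from left to right, is a [2,3] rearrangement of an allyl sulfinate to an allyl sulfone.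

C5-O2 breaks, and C3-S6 forms. C3-C9 drops to a single bond, C9-C5 rises to a double bond, and O2-S6 rises to a double bond. At the saddle point, C3, C9, C5, O2 and S6 form a ring of five atoms. What is new in the product, `[CH2:5]=[C:9]([CH2:3][S:6](C)(=O)=[O:2])c1ccc(OC)cc1`, is a carbon-sulfur bond at the old alkene end: C3 is now a methylene between C9 and S6, and C5 is the terminal methylene of the alkene. S6 now bears two carbons and two double-bonded oxygens, and the drawing of the product specifies no configuration there.

Geometries from B3LYP-D3(BJ)/def2-SVP; on them electronic energies in the gas phase, barriers from the reactant at its lowest located minimum. The barrier of this step: 35.6 kcal/mol at B3LYP-D3(BJ)/def2-SVP; 28.0 kcal/mol at B3LYP-D3(BJ)/def2-TZVP; the move, -7.6 kcal/mol. In its class the 98 steps computed alike have a median move of -7.1 kcal/mol; eight of ten of those steps lie between -7.8 kcal/mol and -6.1 kcal/mol: this step lies inside that span. Take the barrier at B3LYP-D3(BJ)/def2-SVP of a next step computed alike and add the median of its class; the barrier at B3LYP-D3(BJ)/def2-TZVP should lie within 1.0 kcal/mol of that: in eight of ten cases or more a counted step stayed within the allowance. With no median added, this step's two barriers, 35.6 kcal/mol and 28.0 kcal/mol, are 7.6 kcal/mol apart; with the median added the sum reads 28.5 kcal/mol and misses by 0.5 kcal/mol: within the allowance. This step is itself among the 98 steps counted.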